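As drawn in `Fc1ccccc1-c1cccc([C:3]2=[CH:4][C:8](=[O:1])[C:5](=[O:6])[O:2]2)c1>>Fc1ccccc1-c1cccc([C:3]([CH:4]=[C:8]=[O:1])=[O:2])c1.[C-:5]#[O+:6]`, C3 carries a biaryl group: a benzene ring bound directly to C3, with a second ring at the position meta to that link, and fluorine on that second ring ortho to the bond between the rings. Next to C3 stands C4, which bears one hydrogen and shares the ring's carbon-carbon double bond with C3. C4 is bound in turn to C8, a carbonyl carbon with O1, and C8 is bound directly to C5, a second carbonyl carbon with O6. O2 links C5 back to C3. The ring is five-membered, with four carbons and one oxygen, and it holds two adjacent carbonyl groups; C5, O6 and O2 belong to a cyclic ester.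

The product side shows what leaves. C5 and O6 appear as carbon monoxide, `[C-:5]#[O+:6]`, so C5 has to give up both of its ring neighbours: O2-C5 breaks, C5-C8 breaks, and no new bond forms. The remaining changes can be worked out from valence. O2, freed of C5, holds a single bond to C3 and needs a second one: O2-C3 rises to a double bond, the carbonyl of an aryl ketone. C3 then has one bond to give up, and C4-C3 drops to a single bond. C8, freed of C5, takes up the bond that C4 has to spare: C8-C4 rises to a double bond. C8 now stands doubly bound to both C4 and O1, the cumulated arrangement of a ketene, and C5-O6 is a triple bond in the product as drawn. The ring is gone, and one molecule has become two: the acyl ketene `[O:1]=[C:8]=[CH:4][C:3](=[O:2])c1cccc(-c2ccccc2F)c1` and carbon monoxide. The biaryl group stays on C3 with its own bonds unchanged.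

How high is the saddle point on the way to these two products?

Each number in a solvent rests on single points at the gas-phase geometries, in electronic energy at B3LYP-D3(BJ)/def2-SVP, and is set against the gas phase; the barrier is counted from the minimum at the reactant end of the path; up to 0.5 kcal/mol counts as about the same. The opening of the ring comes with a barrier of 28.5 kcal/mol in the gas phase in the calculation. With the conductor-like model, acetonitrile raises the barrier by 3.3 kcal/mol; toluene raises it by 1.8 kcal/mol. With SMD, acetonitrile raises the barrier by 4.5 kcal/mol; toluene raises it by 2.9 kcal/mol. For acetonitrile SMD leaves the barrier 1.2 kcal/mol above the conductor-like model's, the larger of the two gaps between the models. By charge is meant the IAO charge. The labelled atoms are the ring atoms C3, C4, C8, C5 and O2 with the carbonyl oxygens O1 and O6: O2-C5 and C5-C8 break, and O2-C3, C5-O6, C8-C4 and C4-C3 change in bond order, while O1-C8, drawn double on both sides, changes only in its computed order. The labelled atoms bear about as much charge, whatever its sign, at the transition state as at the reactant end of the path. In every 100 steps computed alike whose labelled atoms bear about as much charge, signs aside, at the transition state, acetonitrile in the conductor-like model lowers the barrier in 46, raises it in 18 and leaves it about the same in 36: this step belongs to the 18 with the higher barrier; in SMD acetonitrile raises this step's barrier.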